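How far has each new bond formed at the transition state of this step, and how large is the barrier?

Here is the reaction as drawn, with labels on the reacting atoms: `c1ccccc1[C@@H]1Cc2c(cc(OC)cc2)[C@@H](C1)CCNC(=O)C[CH:7]=[CH2:5].c1c(ccc([C:2]#[N+:1][O-:6])c1)F>>[C@H]1(CCNC(C[C@@H:7]2[CH2:5][C:2](c3ccc(F)cc3)=[N:1][O:6]2)=O)c2c(ccc(c2)OC)C[C@@H](c2ccccc2)C1`

As drawn, the step is a cycloaddition of a nitrile oxide to a terminal alkene.

Now read the two sides. In the substrate, C5 is the terminal methylene carbon, double-bonded to C7. C7 carries a methylene group joined to the amide carbonyl. The amide nitrogen links, through two methylene groups, to a ring system bearing a methoxy and a phenyl group. In the fluorophenyl nitrile oxide, C2 carries the fluorophenyl ring and is triply bonded to N1, which carries O6.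

What has to form? Two bonds: C5-C2 and C7-O6. What else changes in the drawing? C5-C7 becomes single, and in the product C2-N1 is drawn as a double bond. The product carries a five-membered ring. Both geometries and energies were produced by a neural network potential, OrbMol v2. The potential was fitted to ωB97M-V/def2-TZVPD. A small network trained on similar steps at the potential's target DFT level corrected both geometries and energies.

So how close are these atoms at the saddle point? The optimised structure shows C5-C2 at 2.17 Å and C7-O6 at 2.33 Å at the saddle. For scale, the product has C5-C2 measuring 1.51 Å at the product end of the path and a C7-O6 distance of 1.45 Å at the end of the path.

How much bonding does that distance carry? Note that GFN2-xTB yielded both the charges and the Wiberg bond orders. The two new contacts show a C5-C2 bond order of 0.26 in the transition state and a C7-O6 bond order of 0.17. And the bonds of the reactants? The same structure holds a C5-C7 bond order of 1.70 at the saddle, a C2-N1 bond order of 2.07 and an N1-O6 bond order of 1.34.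

Which molecule gives electrons? The substrate has given up electron density at the transition state, and the fluorophenyl nitrile oxide has taken up electron density at the saddle point.

How high does the barrier lie, then? Note that barriers are counted from the separated molecules, in gas-phase electronic energy. The computation finds a barrier of 3.4 kcal/mol. A single starting conformer stands behind the barrier.

And where does the step finish? The computed step comes with a reaction energy of -60.7 kcal/mol, between the separated, relaxed molecules of both sides.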